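`[CH2:8]=[CH:3][CH:5]=[O:9].C1CO[CH:4]=[CH:2]C1`

Which bonds have to be made and broken among C8, C2, O9 and C4 can be read off the reaction as drawn: `[CH2:8]=[CH:3][CH:5]=[O:9].C1CO[CH:4]=[CH:2]C1>>C1CO[C@H:4]2[O:9][CH:5]=[CH:3][CH2:8][C@H:2]2C1`. The step drawn here, read from left to right, is a hetero-Diels-Alder reaction of a heterodiene with an alkene.

The new bonds are C8-C2 and O9-C4, and each joins one molecule to the other. C8-C3 drops to a single bond, C5-O9 drops to a single bond, and C2-C4 drops to a single bond, while C3-C5 rises to a double bond. The heterodiene is an open-chain aldehyde of four heavy atoms: C8 is a terminal methylene carbon, C3 and C5 each carry one hydrogen, and O9 is the carbonyl oxygen on C5. The alkene is a six-membered ring of five carbons and one oxygen, with its double bond between C2 and C4. C4 is bonded to the ring oxygen and C2 to a ring methylene carbon, and each of the two carries one hydrogen. The product is a bicycle of two six-membered rings that share C2-C4. Its new ring runs through O9, C5, C3, C8, C2 and C4. In the product, C4 carries two oxygens, O9 and the oxygen of the other ring. C2 and C4 are stereocentres, each drawn with a defined configuration.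

Each reaction energy is taken between the separate, relaxed molecules of the two sides; the energies are electronic, in the gas phase; both levels are run on one set of geometries, from B3LYP-D3(BJ)/def2-SVP. For this step the calculation gives a reaction energy of -33.6 kcal/mol at B3LYP-D3(BJ)/def2-SVP and of -25.7 kcal/mol at B3LYP-D3(BJ)/def2-TZVP, a shift of +7.9 kcal/mol. In this class, with 174 steps counted, the shift has its median at +7.1 kcal/mol; +6.6 kcal/mol to +7.9 kcal/mol holds eight of ten; this step, one of those counted, lies at the upper end of that span. For a further step in this class, the class's rule gives that step's reaction energy at B3LYP-D3(BJ)/def2-TZVP as the one at B3LYP-D3(BJ)/def2-SVP plus 7.1 kcal/mol, with a margin of 0.8 kcal/mol, as far as that span reaches from the median; the margin is on the shift between the two levels alone, not on how accurate either level is. This step by the rule: -33.6 kcal/mol plus 7.1 kcal/mol comes to -26.5 kcal/mol; the calculation at B3LYP-D3(BJ)/def2-TZVP has -25.7 kcal/mol; the difference, 0.8 kcal/mol, is inside the margin.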